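`CC(C)/[CH:8]=[S+:5]/[O-:2].FC(F)(F)[C:7]#[CH:9]>>CC(C)[C@H:8]1[S:5][O:2][CH:9]=[C:7]1C(F)(F)F`

`COC/[CH:8]=[S+:5]/[O-:2].FC(F)(F)[C:7]#[CH:9]>>COC[C@H:8]1[S:5][O:2][CH:9]=[C:7]1C(F)(F)F`

One class holds both reactions shown: taken from left to right as drawn, either one is a 1,3-dipolar cycloaddition of a sulfine (a thiocarbonyl oxide) to an alkyne.

Both the isopropyl member and the methoxymethyl member have the same alkyne on the left-hand side, its C7 bearing a trifluoromethyl group and its C9 a hydrogen. Beside it stands the same sulfine unit, in which C8 is double-bonded to S5 and S5 is bonded to O2, with a formal positive charge on S5 and a formal negative charge on O2. The right-hand side of each reaction is one molecule, a ring of five atoms running through C8, S5, O2, C9 and C7 and closing back on C8. This ring has two bonds that the left-hand side has not: C8-C7 forms, and O2-C9 forms. No bond breaks outright. C8-S5 drops to a single bond, and C7-C9 drops to a double bond. The formal charges on S5 and O2 are gone. The one group changed from one member to the other is the substituent on C8: an isopropyl group in the isopropyl member, a methoxymethyl group in the methoxymethyl member. On both sides this group stands directly on C8, an atom whose bonds change. In the methoxymethyl member, C8 carries a methylene carbon, and the ether oxygen is bonded to that methylene carbon.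

A reaction energy is, for both members, the difference between the separate, relaxed molecules of the two sides, left-hand side subtracted from right-hand side; two reaction energies within 1.0 kcal/mol of each other are too close to call; otherwise the more negative one is named as the lower; what is compared throughout is the electronic reaction energy in the gas phase; the structures of reactants and products were optimised once, at B3LYP-D3(BJ)/def2-SVP, and both levels use them. At B3LYP/def2-SVP, -67.1 kcal/mol is computed as the reaction energy of the isopropyl member, -68.4 kcal/mol as that of the methoxymethyl member, so that the methoxymethyl member lies 1.3 kcal/mol lower. At B3LYP-D3(BJ)/def2-SVP the isopropyl member shows a reaction energy of -75.5 kcal/mol, the methoxymethyl member one of -74.9 kcal/mol: too close to call, the difference being 0.6 kcal/mol. The methoxymethyl member's reaction energy less the isopropyl member's equals the energy of an exchange on paper, in which the methoxymethyl member's reaction runs forwards and the isopropyl member's backwards. Between B3LYP/def2-SVP and B3LYP-D3(BJ)/def2-SVP the shifts in reaction energy are -8.4 kcal/mol for the isopropyl member, -6.5 kcal/mol for the methoxymethyl member; that takes the difference from -1.3 kcal/mol to +0.6 kcal/mol: a change of 1.9 kcal/mol. The count for this class covers 566 pairs built from 461 reactions: a reaction energy shifts by 8.4 kcal/mol in the median, a difference by 0.7 kcal/mol (sizes only); eight in ten differences change by 1.3 kcal/mol at most; a lower member is named at B3LYP/def2-SVP in 429 pairs; at B3LYP-D3(BJ)/def2-SVP that member stays lower in 390, gives way in 1, and the call is too close in 38; that count includes this pair. On a further pair from this class, estimate the difference at B3LYP-D3(BJ)/def2-SVP by the one at B3LYP/def2-SVP; eight times out of ten the two lie within 1.3 kcal/mol; the lower member stays the lower in 390 of 429 pairs that can be ranked; one reaction energy alone shifts by 8.4 kcal/mol in the median, at least double the 0.7 kcal/mol of a difference; the 1.3 kcal/mol reflects how the differences scatter, not how accurate either level is. The rule, applied to this pair, misses by 1.9 kcal/mol, outside the 1.3 kcal/mol allowed; the ranking that can be given at B3LYP/def2-SVP, with the methoxymethyl member lower, is too close to call at B3LYP-D3(BJ)/def2-SVP.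

How often such an estimate holds was counted on some computed cases of the class; for further cases it may hold less often.

A basis as small as def2-SVP describes oxidised sulfur poorly. On the same geometries the more reliable ωB97M-V/def2-TZVP gives reaction energies of -61.2 kcal/mol for the isopropyl member and -61.2 kcal/mol for the methoxymethyl member.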